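I start with what is drawn. The reactant is `C[C:9](=[O:6])[O:5][C@@H:8]([CH3:7])C#N`, an acetate ester. O5 is the ester oxygen and it sits on C8. C8 also carries a cyano group and the methyl carbon C7. C9 is the carbonyl carbon, with O6 doubly bonded to it and a methyl group beside it. H7 is one of the hydrogens on C7.

Now the bonds. H7-O6 forms. H7-C7 breaks. C8-O5 breaks. C7-C8 rises to a double bond, O5-C9 rises to a double bond, and C9-O6 drops to a single bond. The reacting atoms form a ring of six atoms at the transition state. Out come `CC(=O)O` and `C=CC#N`.

What would one expect without a computer? The forecaster pictured a cyclic elimination with all changes going on at once. It reasoned that a hydrogen passing from carbon to oxygen in a compact frame should cost a great deal of energy. The forecaster thought the cyano group would make the departure of O5 from C8 more reluctant, since C8 should pick up positive character. It reasoned that the same group would conjugate with the growing double bond and so ease the later part of the path. The net effect on the barrier was expected to be slight. For the reaction energy the forecaster reasoned that two strong single bonds would be traded for a pi bond and a bond from oxygen to hydrogen, so the fragmentation should cost energy. It thought that conjugation in the alkene would offset part of that cost.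

I need a convention now: barriers are counted from the reactant at its lowest located minimum; unless something else is named they are given in electronic energy, in the gas phase, at ωB97M-V/def2-TZVP//B3LYP-D3(BJ)/def2-SVP.

For this saddle point I get a barrier in electronic energy above the reactant at its lowest located minimum at ωB97M-V/def2-TZVP//B3LYP-D3(BJ)/def2-SVP in the gas phase that comes to 53.2 kcal/mol. The blind forecast of 45.0 kcal/mol for the barrier in electronic energy above the reactant at its lowest located minimum at ωB97M-V/def2-TZVP//B3LYP-D3(BJ)/def2-SVP in the gas phase came out 8.2 kcal/mol too low.

The two products, taken apart, stand at a reaction energy of 15.3 kcal/mol in electronic energy between the separate, relaxed molecules of the two sides at ωB97M-V/def2-TZVP//B3LYP-D3(BJ)/def2-SVP in the gas phase. On that quantity, the blind forecast of 10.0 kcal/mol for the reaction energy in electronic energy between the separate, relaxed molecules of the two sides at ωB97M-V/def2-TZVP//B3LYP-D3(BJ)/def2-SVP in the gas phase came out 5.3 kcal/mol too low.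

Next, the kind of energy. Zero-point energy is the vibrational energy that a molecule keeps even in its lowest vibrational state. With it included, I have a barrier in electronic energy with zero-point energy above the reactant at its lowest located minimum at ωB97M-V/def2-TZVP//B3LYP-D3(BJ)/def2-SVP in the gas phase that comes to 48.8 kcal/mol. One step on stands a barrier in enthalpy above the reactant at its lowest located minimum at ωB97M-V/def2-TZVP//B3LYP-D3(BJ)/def2-SVP in the gas phase that comes to 48.7 kcal/mol. Then comes a barrier in free energy (harmonic, 1 atm) above the reactant at its lowest located minimum at ωB97M-V/def2-TZVP//B3LYP-D3(BJ)/def2-SVP in the gas phase that comes to 48.6 kcal/mol. With the low modes treated differently and the other standard state, the same saddle point has a barrier in free energy (low modes after Grimme, 1 M) above the reactant at its lowest located minimum at ωB97M-V/def2-TZVP//B3LYP-D3(BJ)/def2-SVP in the gas phase that comes to 49.0 kcal/mol.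

Now other levels on the same geometries: with the saddle point and the minima on both sides kept as optimised at B3LYP-D3(BJ)/def2-SVP, the barrier in electronic energy above the reactant at its lowest located minimum in the gas phase comes to 47.2 kcal/mol at B3LYP-D3(BJ)/def2-SVP, 50.4 kcal/mol at B3LYP/6-31G(d), 55.5 kcal/mol at M06-2X/6-311+G(d,p), 58.3 kcal/mol at M06-2X/6-31G(d) and 53.2 kcal/mol at ωB97M-V/def2-TZVP.

Solvent comes at the end. Going from the gas phase to the SMD (solvation model based on density) continuum model of toluene at B3LYP-D3(BJ)/def2-SVP, in electronic energy, moves the barrier, counted from the reactant at its lowest located minimum, by 0.5 kcal/mol, which counts as about the same. Going from the gas phase to the SMD (solvation model based on density) continuum model of acetonitrile at B3LYP-D3(BJ)/def2-SVP, in electronic energy, moves the barrier, counted from the reactant at its lowest located minimum, by 0.7 kcal/mol, which counts as about the same.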